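Bonds to settle in `O=[N+]([O-])[c:1]1nc[cH:6][n:9][n:8]1.COc1cccc([C:3]#[CH:4])c1>>COc1cccc(-[c:3]2[c:1]([N+](=O)[O-])nc[cH:6][cH:4]2)c1.[N:9]#[N:8]`: C1-C3 and C6-C4 form, C1-N8 and N9-C6 break. The step drawn here, read from left to right, is a Diels-Alder reaction of a triazine or pyridazine with an alkyne in which dinitrogen leaves in the same kinetic step. From the saddle point the path followed at this level leads down to the aromatic ring and dinitrogen and passes the bicyclic adduct's geometry without stopping at a minimum.

The triazine is `O=[N+]([O-])[c:1]1nc[cH:6][n:9][n:8]1`, a six-membered ring of three nitrogens and three carbons. C1 carries the nitro group, drawn with a positive nitrogen and a negative oxygen, and sits between N8 and the unlabelled ring nitrogen. C6 carries a hydrogen and sits between N9 and the unlabelled ring carbon. N8 and N9 are bonded to each other and bear no substituent. C1 and C6 lie opposite each other in the ring, linked on one side through N8 and N9 and on the other through the two unlabelled ring atoms.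

The alkyne is `[CH:4]#[C:3]c1cccc(OC)c1`. Its triple bond is C3-C4: C4 is the terminal carbon and bears a hydrogen, while C3 bears an aryl ring with a methoxy group meta to the point of attachment.

The new bonds pair the nitro-bearing C1 with the aryl-bearing C3, and C6 with the terminal C4. N8 and N9 part from the ring as `[N:9]#[N:8]`, with N8-N9 as its triple bond. What is new in `COc1cccc(-[c:3]2[cH:4][cH:6]cn[c:1]2[N+](=O)[O-])c1` is a six-membered pyridine ring, closed by C1-C3 and C6-C4, with the unlabelled nitrogen as its one ring nitrogen. C1 now has C3 as a neighbour, and C3-C4, the triple bond of the alkyne, is now a bond of that ring.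

The geometries come from B3LYP-D3(BJ)/def2-SVP; the barriers, electronic energies in the gas phase, count from the separated molecules. 19.4 kcal/mol at M06-2X/def2-TZVP, 19.8 kcal/mol at ωB97M-V/def2-TZVP: this step's barrier moves by +0.4 kcal/mol between the two. The median move among 296 steps of its class computed alike is -0.5 kcal/mol; between -1.0 kcal/mol and -0.1 kcal/mol fall eight of ten moves: this step lies over the upper end of that span. At -0.5 kcal/mol the class's median move adds little, so the allowance matters most; the ωB97M-V/def2-TZVP barrier of a next step computed alike is estimated from its M06-2X/def2-TZVP barrier by adding the class's median, and 0.5 kcal/mol is the allowance: of the steps counted, eight of ten or more bear that out. If nothing is added, this step's barrier at M06-2X/def2-TZVP is 0.4 kcal/mol off the one at ωB97M-V/def2-TZVP; after the median is added the sum, 18.9 kcal/mol, stands 0.9 kcal/mol away, outside the allowance; for this one step adding the median widens the miss. This step belongs to the 296 steps counted.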